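The forecaster could see the two drawn molecules, the product, the list of bonds that change and the question asked; it could see no energy, no optimised length and no bond order. As to the molecules, partner A is `[CH2-:9]/[N+:5](C)=[CH:2]\C#N`, which bears C2, N5 and C9, and partner B is `C[C:4]#[C:8]C(F)(F)F`, which bears C4 and C8. In partner A the positively charged nitrogen N5 carries a methyl group and lies between two carbon ends. C9 is a methylene carbon drawn with the negative charge, and C2 carries one hydrogen and the cyano group. In partner B the triple bond joins C4, which bears a methyl group, to C8, which bears the trifluoromethyl group. The product `C[C:4]1=[C:8](C(F)(F)F)[CH2:9][N:5](C)[C@@H:2]1C#N` is a five-membered ring. In it C2-C4 and C9-C8 are new bonds, C4-C8 drops to a double bond, and C2-N5 drops to a single bond. The list of changes contains no bond that breaks.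

The forecaster reasoned that a step which only makes new carbon-carbon bonds should release much energy. From this it inferred that the transition state would lie before the midpoint of bond making, and it judged that the saddle point would be early. The forecaster pictured partner A as the nucleophile and partner B as the electrophile. It reasoned that the cyano group would draw charge away from C2, so that C9 should be the more carbanionic end; this ranking is probably mistaken, since a cyano group stabilises a carbanion on the carbon that bears it, here C2. It thought that the trifluoromethyl group would make C8 the more electrophilic carbon of the triple bond, while the methyl group was thought to damp C4; this too is probably mistaken, since a trifluoromethyl group usually makes the far carbon, here C4, the more electrophilic one. From these premises the forecaster concluded that C9 and C8 should pair as the two stronger ends. The contact between them was therefore expected to be the shorter one at the saddle point, and C2-C4 was expected to stay noticeably longer. For the barrier, the forecaster argued that a reactive dipole should have a small frontier gap, and that the fluorinated alkyne would close this gap further. It also assumed that the alkyne would have only begun to bend at the saddle point. A low barrier above the complex was the expected result.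

The geometry comes before the energies. At the optimised saddle point the carbon that bears the cyano group and the carbon that bears the methyl group are found with C2-C4 measuring 2.60 Å at the transition state. For this distance, the forecast of 2.55 Å for C2-C4 is 0.05 Å shorter than the calculated value and counts as a hit. The other contact joins the methylene end to the carbon that bears the trifluoromethyl group, and the same structure has C9-C8 measuring 2.32 Å. The forecast of 2.20 Å for C9-C8 is 0.12 Å shorter than the calculated value and counts as a hit. For comparison, the closed ring shows C2-C4 measuring 1.53 Å at the product end of the path and C9-C8 measuring 1.51 Å.

How far the bonding has come is a question of bond orders, and bond orders are Wiberg bond orders in the IAO basis and charges are IAO charges, at B3LYP-D3(BJ)/def2-SVP. By that count, C2-C4 has made 18% of its change in bond order at the transition state, and C9-C8 has made 23% of its change in bond order. The triple bond of partner B retains a bond order of 2.51 for C4-C8. Regarding the position of the saddle point along the path, the blind forecast that the transition state would be early holds: the transition state is early.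

The height of the saddle point remains, and here energies are given in electronic energy at ωB97M-V/def2-TZVP//B3LYP-D3(BJ)/def2-SVP in the gas phase, unless something else is named, and a barrier is counted from the complex of the two partners. The calculation gives a barrier in electronic energy above the complex of the two partners at ωB97M-V/def2-TZVP//B3LYP-D3(BJ)/def2-SVP in the gas phase that comes to 7.2 kcal/mol. On that height, the blind forecast of 9.0 kcal/mol for the barrier in electronic energy above the complex of the two partners at ωB97M-V/def2-TZVP//B3LYP-D3(BJ)/def2-SVP in the gas phase lies 1.8 kcal/mol over the calculated value and counts as a hit.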